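On seeing `N[C:3](N)=[CH:4]N[CH2:5][C:7](=O)O` beside `N[C:3](N)([C:7](=O)O)[C@H:4]1N[CH2:5]1`, the forecaster thought of a carboxyl group sliding across a carbon-carbon double bond while a small ring closes next to it. The drawn structures set the task. In the reactant the carboxyl carbon C7 is bonded to the methylene carbon C5, and C5 is linked through a nitrogen atom to C4, which is drawn with a double bond to C3. C3 carries two amino groups. In the product C7 stands on C3, and C4, C5 and the linking nitrogen make up a ring of three atoms. The list of changes is short: C5-C7 breaks, C7-C3 forms, C5-C4 forms, and C3-C4 drops to a single bond. The reacting atoms C3, C4, C5 and C7 form a ring of four atoms at the transition state.

The forecaster reasoned that the two amino groups on C3 would make C4 rich in electrons. It reasoned that C4 could therefore attack C5 while the carboxyl group departs. The forecaster judged a carboxyl carbon to be a poor leaving group, and it thought that this group would have to be delivered onto C3 in the same motion. To the forecaster, the migrating carbon would have to bridge C5 and C3 while the small ring closes, and such an arrangement was expected to be costly. The forecaster assumed that the conjugation of the starting material would be given up on the way. From these points the forecaster concluded that the barrier should be very high.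

As to the look of the saddle point, the forecaster argued from the product. A three-membered ring would be created and conjugation would be lost, so the step was expected to cost a good deal of energy. The forecaster inferred that a step of this kind should have a late transition state. The new ring bond was therefore expected to be already fairly short there. The bond from C5 to the departing carboxyl carbon was expected to be well stretched.

The geometry comes before the energy. The bond to be given up starts out as C5-C7 measuring 1.52 Å at the reactant end of the path, and the optimised saddle point has C5-C7 measuring 1.84 Å at the transition state. For this distance, the forecast of 2.20 Å for C5-C7 was 0.36 Å too long. The ring-closing contact appears in the same structure as C5-C4 measuring 1.83 Å, and the path ends with C5-C4 measuring 1.49 Å at the product end of the path. The blind forecast of 2.05 Å for C5-C4 at the transition state was 0.22 Å too long. The third contact, that of the migrating carbon with its new partner, is found as C7-C3 measuring 1.69 Å. The structure is characterised by a single imaginary frequency of 991i cm-1, and of the stretching of the three forming and breaking bonds in the imaginary mode, C5-C7 makes up 44%.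

How far each bond has come is a matter of bond orders; the charges are IAO charges and the bond orders are of Wiberg's kind, in the IAO basis, at B3LYP-D3(BJ)/def2-SVP. In these terms C7-C3 stands at 77% of its change in bond order at the transition state, while C5-C7 stands at 39% of its change in bond order and C5-C4 stands at 33% of its change in bond order. The former double bond shows up as C3-C4 with a bond order of 1.03. Regarding the sequence, along the path C7-C3 changes before C5-C7, and along the path C5-C7 and C5-C4 change together. In addition, the path runs in one stage. The charge on C4 goes from a charge of -0.23 e on C4 at the reactant end of the path to a charge of 0.16 e on C4 at the transition state. Over the whole set, on average the three forming and breaking bonds stand at 50% of their change in bond order. On the position of the saddle point along the path, the blind forecast that the transition state would be late does not hold: the saddle point is central.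

The energies remain. Their convention is as follows: the level is ωB97M-V/def2-TZVP//B3LYP-D3(BJ)/def2-SVP in the gas phase and the energies are given in electronic energy, unless something else is named; a barrier is counted from the minimum at the reactant end of the path. The two minima are separated by a reaction energy of 13.0 kcal/mol in electronic energy between the minima at the two ends of the path at ωB97M-V/def2-TZVP//B3LYP-D3(BJ)/def2-SVP in the gas phase. The calculation finds a 92.1 kcal/mol barrier in electronic energy above the minimum at the reactant end of the path at ωB97M-V/def2-TZVP//B3LYP-D3(BJ)/def2-SVP in the gas phase. Set against that figure, the blind forecast of 60.0 kcal/mol for the barrier in electronic energy above the minimum at the reactant end of the path at ωB97M-V/def2-TZVP//B3LYP-D3(BJ)/def2-SVP in the gas phase was 32.1 kcal/mol too low.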